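`CCO[C@@H:3](C)[C:2](=O)[CH:7]=[N+:5]=[N-:4]`

Read the bonds that have to be made and broken, C3-C7, C3-C2 and C7-N5, off the labels of this reaction: `CCO[C@@H:3](C)[C:2](=O)[CH:7]=[N+:5]=[N-:4]>>CCO[C@@H:3](C)[CH:7]=[C:2]=O.[N:5]#[N:4]`. The step drawn here, read from left to right, is a Wolff rearrangement.

What do you have on the left? One molecule, the diazo ketone `CCO[C@@H:3](C)[C:2](=O)[CH:7]=[N+:5]=[N-:4]`. Start at C3. It is a stereocentre, and it carries a hydrogen, a methyl group, an ethoxy group bound through its oxygen, and the carbonyl carbon C2. C2 bears the carbonyl oxygen and is joined on its other side to C7. C7 bears one hydrogen and the diazo group: N5 stands on C7 with a formal plus charge, and N4 is the terminal nitrogen with a formal minus charge.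

Now, what changes between these atoms? One bond forms, C3-C7. Two bonds break, C3-C2 and C7-N5. The C2-C7 bond, drawn single on the left, rises to a double bond. The N5-N4 bond, drawn double on the left, is a triple bond on the right.

And what stays as it was? The carbon-oxygen double bond on C2 is drawn the same on both sides, and the hydrogen on C7 stays in place. So do the hydrogen, the methyl group and the ethoxy group on C3.

What stands on the right? Two molecules, the ketene `CCO[C@@H:3](C)[CH:7]=[C:2]=O` and dinitrogen `[N:5]#[N:4]`. New in the ketene is C7 as the neighbour of C3, with C2 now bearing two double bonds, one to C7 and one to oxygen. C7 stands where C2 stood at the stereocentre, and the drawing gives C3 the same handedness. N5 and N4 now make up a neutral molecule of their own.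

In this class one molecule passes through the saddle point; level, geometries and harmonic frequencies: B3LYP-D3(BJ)/def2-SVP; an ideal gas, 298.15 K, 1 atm; barriers count from the reactant at its lowest located minimum. Added here are the changes in zero-point energy and thermal enthalpy and the entropy term, which is minus the temperature times the change in entropy. The barrier goes from 44.9 kcal/mol in electronic energy to 41.4 kcal/mol in free energy: by -3.5 kcal/mol. By itself the entropy term is -0.9 kcal/mol: on one molecule's way to the saddle point, translation and nearly all rotation stay as they were. Over 104 counted reactions of the class: a median of -4.9 kcal/mol, -5.6 kcal/mol to -3.6 kcal/mol for four in five; here it lies over that range. A margin of 1.3 kcal/mol around the electronic barrier less 4.9 kcal/mol took in at least four in five of these reactions: keep it for a further reaction. 44.9 kcal/mol less 4.9 kcal/mol leaves 40.0 kcal/mol; computed: 41.4 kcal/mol; the gap, 1.4 kcal/mol, lies outside the margin.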